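A: The structures come first: `c1coc([C:7]([O:1][CH2:8][CH:6]=[CH2:4])=[S:2])c1>>c1coc([C:7](=[O:1])[S:2][CH2:4][CH:6]=[CH2:8])c1`. To the forecaster the first point was the driving force: a carbon-oxygen double bond plus a carbon-sulfur single bond should be far more stable than a carbon-sulfur double bond plus a carbon-oxygen single bond. The forecaster concluded that the step should be strongly exothermic.

B: Which atoms take part?

A: Read the drawing. C7 carries the furan ring, holds S2 by a double bond and holds O1 by a single bond. O1 bears the allyl chain at C8. C6 is the middle carbon of that chain and C4 its terminal carbon. On the product side S2-C4 is the new bond and O1-C8 is lost. C7-O1 rises to a double bond and S2-C7 drops to a single bond. C8-C6 rises to a double bond and C6-C4 drops to a single bond.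

A: As drawn, from left to right, this step is a concerted [3,3] rearrangement of an O-allylic thiono compound to the S-allylic thiolo compound.

B: What did the forecaster make of the transition state?

A: The forecaster reasoned that so strong a driving force should give an early transition state. It expected that point to look like the reactant. The forecaster pictured O1-C8 as stretched only in part and S2-C4 as still long.

B: Did sulfur enter that reasoning?

A: The forecaster argued that sulfur is large, soft and polarizable, and that it should bond effectively at long range. It expected the forming distance to reach out beyond that of an all-carbon or oxygen analogue. S2-C4 would then be the longer of the two distances.

B: And the barrier?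

A: The forecaster thought that the high-lying sulfur lone pairs should make the sulfur end a good nucleophilic terminus. It expected this to lower the barrier compared with an ordinary allyl ester rearrangement.

B: Now the calculation. What does the path look like?

A: The path runs in one stage, and the saddle point has a single imaginary frequency of 401i cm-1. The reacting atoms form a ring of six atoms, in a chair.

B: Take the forming bond.

A: The forming bond has S2-C4 at 1.85 Å at the product end of the path and S2-C4 at 2.58 Å at the transition state. The forecast of 2.60 Å for S2-C4 was 0.02 Å too long, which counts as a hit.

B: The breaking bond?

A: The breaking bond goes from O1-C8 at 1.45 Å at the reactant end of the path to O1-C8 at 1.90 Å at the transition state. The forecast of 2.05 Å for O1-C8 was 0.15 Å too long, which counts as a hit.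

A: Bonding comes next: bond orders are Wiberg bond orders in the IAO basis and charges are IAO charges, at B3LYP-D3(BJ)/def2-SVP.

B: How far has each bond come, then?

A: The optimised saddle point has an O1-C8 bond order of 0.42 at the transition state and an S2-C4 bond order of 0.31. O1-C8 has covered 53% of the way to its product bond order, and S2-C4 has covered 32% of the way to its product bond order. On average the two forming and breaking bonds stand at 42% of their change in bond order. The blind forecast that the transition state would be early does not hold: the saddle point is central.

B: How do the two bonds compare?

A: O1-C8 is further along than S2-C4 at the transition state, and the step has a synchronicity of 0.75 at the transition state. Of the stretching of the two forming and breaking bonds in the imaginary mode, O1-C8 makes up 76%.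

B: What about the remaining bonds of the ring?

A: Around C7 the calculation has a C7-O1 bond order of 1.39 at the transition state and an S2-C7 bond order of 1.37. Along the allyl chain stand a C8-C6 bond order of 1.36 and a C6-C4 bond order of 1.57.

B: And the charges on the two atoms that trade places at C7?

A: Oxygen shows -0.30 e on O1 at the reactant end of the path beside -0.39 e on O1 at the transition state. Sulfur shows -0.14 e on S2 at the reactant end of the path beside -0.14 e on S2 at the transition state.

B: That leaves the energies. How high is the climb?

A: For the energies, barriers are counted from the reactant at its lowest located minimum; unless something else is named they are given in electronic energy, in the gas phase, at ωB97M-V/def2-TZVP//B3LYP-D3(BJ)/def2-SVP. The step as a whole has a reaction energy in electronic energy between the separate, relaxed molecules of the two sides at ωB97M-V/def2-TZVP//B3LYP-D3(BJ)/def2-SVP in the gas phase that comes to -11.8 kcal/mol. The climb to the saddle point comes out as a 32.8 kcal/mol barrier in electronic energy above the reactant at its lowest located minimum at ωB97M-V/def2-TZVP//B3LYP-D3(BJ)/def2-SVP in the gas phase. The blind forecast of 26.0 kcal/mol for the barrier in electronic energy above the reactant at its lowest located minimum at ωB97M-V/def2-TZVP//B3LYP-D3(BJ)/def2-SVP in the gas phase was 6.8 kcal/mol too low.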